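I start from the drawing: `C[C:6]1=[C:9](C)[C@@H:5](Br)[C:3]1=O>>C[C:6](/[C:9](C)=[CH:5]/Br)=[C:3]=O`. C5 carries the bromine and one hydrogen. C3 is the carbonyl carbon, bonded to both C5 and C6. C6 and C9 each carry a methyl group, and they share the double bond of the ring. The reactant is a four-membered ring.

Now the bonds. C3-C5 breaks, and the ring opens. C3-C6 rises to a double bond. C6-C9 drops to a single bond. C9-C5 rises to a double bond, and C5 keeps its bromine.

The step drawn here, read from left to right, is an electrocyclic ring opening of a cyclobutenone to a vinylketene.

I take the geometries as given. The saddle point and the minima on both sides were optimised at B3LYP-D3(BJ)/def2-SVP, and every other level here is a single point on those geometries. Three questions stand open for me. How high is the saddle point at the level of the geometry? What do the other two levels give for this same saddle point? How does the reaction energy read at each of them?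

I fix the convention before I touch a number. Unless something else is named, an energy here is an electronic energy at B3LYP-D3(BJ)/def2-SVP in the gas phase, and a barrier is counted from the reactant at its lowest located minimum. I begin with the first question. The step faces a barrier of 26.3 kcal/mol in electronic energy above the reactant at its lowest located minimum at B3LYP-D3(BJ)/def2-SVP in the gas phase. Next I keep the functional and change the basis set. That single point gives a barrier of 25.2 kcal/mol in electronic energy above the reactant at its lowest located minimum at B3LYP-D3(BJ)/def2-TZVP//B3LYP-D3(BJ)/def2-SVP in the gas phase. Then I change the functional and keep the first basis set. The same saddle point now carries a barrier of 30.9 kcal/mol in electronic energy above the reactant at its lowest located minimum at ωB97X-D/def2-SVP//B3LYP-D3(BJ)/def2-SVP in the gas phase.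

Now the reaction energies, in the same order. For the step as drawn I get a 4.6 kcal/mol reaction energy in electronic energy between the separate, relaxed molecules of the two sides at B3LYP-D3(BJ)/def2-SVP in the gas phase. Next stands a 2.8 kcal/mol reaction energy in electronic energy between the separate, relaxed molecules of the two sides at B3LYP-D3(BJ)/def2-TZVP//B3LYP-D3(BJ)/def2-SVP in the gas phase. Then comes an 8.8 kcal/mol reaction energy in electronic energy between the separate, relaxed molecules of the two sides at ωB97X-D/def2-SVP//B3LYP-D3(BJ)/def2-SVP in the gas phase.

I finish with the barriers, setting each single point against the level of the geometry. I take the change of basis set first. In electronic energy in the gas phase, the change from B3LYP-D3(BJ)/def2-SVP to B3LYP-D3(BJ)/def2-TZVP//B3LYP-D3(BJ)/def2-SVP lowers the barrier, counted from the reactant at its lowest located minimum, by 1.1 kcal/mol. Then I take the change of functional. In electronic energy in the gas phase, the change from B3LYP-D3(BJ)/def2-SVP to ωB97X-D/def2-SVP//B3LYP-D3(BJ)/def2-SVP raises the barrier, counted from the reactant at its lowest located minimum, by 4.6 kcal/mol.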